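`C1NN=[N:4][CH2:3][CH2:7]1`

Three bonds have to be made or broken in this step: C7-H3 forms, while C3-H3 breaks and C3-C7 breaks. The reactant `C1NN=[N:4][CH2:3][CH2:7]1` is a six-membered ring holding three carbon atoms and three nitrogen atoms. C3 carries the hydrogen H3, is bonded to the methylene carbon C7 on one side and to N4 on the other, and N4 is doubly bonded to the next nitrogen of the ring. In the product `C(NN=[N+:4]=[CH-:3])[CH3:7]` the ring is open. C7 has taken up H3 and has become the methyl end of an ethyl group on the amine nitrogen, and C3 remains as a terminal carbon with one hydrogen, drawn with a formal negative charge next to a formally positive N4. The whole change is written `C1NN=[N:4][CH2:3][CH2:7]1>>C(NN=[N+:4]=[CH-:3])[CH3:7]`.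

The reacting atoms C3, C7 and H3 form a ring of three atoms at the saddle point, and the hydrogen passes from one carbon to its direct neighbour while the link between these two carbons is given up. The structures leave several matters open. How high is the barrier? Where on the path does the transition state lie? Which of the three bonds has come furthest there, and does the path run in one stage or in several?

Two conventions are needed to follow the path. For the bonds, by bond order is meant the Wiberg bond order in the IAO basis, by charge the IAO charge. For the energies, barriers are counted from the minimum at the reactant end of the path; unless something else is named they are given in electronic energy, in the gas phase, at B3LYP-D3(BJ)/def2-SVP.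

The place to look at near the reactant end is the ring bond between the two carbon atoms, together with the distance from H3 to C7. In the calculation, at 3% of the stretch of the path in which the bonds change the electronic energy at B3LYP-D3(BJ)/def2-SVP in the gas phase is 32.4 kcal/mol above the minimum at the reactant end of the path, with C7-H3 at 2.28 Å (bond order 0.00), C3-H3 at 1.11 Å (0.93), C3-C7 at 1.99 Å (0.86).

The next thing to look at is the position of H3 between its two carbon atoms, near the top of the profile. As for the location of the top, the transition state lies at 47% of the stretch of the path in which the bonds change. Just beyond it, at 49% of the stretch of the path in which the bonds change the electronic energy at B3LYP-D3(BJ)/def2-SVP in the gas phase is 75.2 kcal/mol above the minimum at the reactant end of the path, with C7-H3 at 1.33 Å (bond order 0.41), C3-H3 at 1.26 Å (0.51), C3-C7 at 2.26 Å (0.35).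

How do the three bonds stand relative to each other at the saddle point? For the ring bond and the bond that hands over the hydrogen, C3-C7 is further along than C3-H3 at the transition state. For the ring bond and the new bond, at the transition state, C7-H3 is less advanced than C3-C7. For the two bonds to the hydrogen, C3-H3 and C7-H3 are about equally far along at the transition state. On the character of the saddle point, judged by how far the bond changes have come, the transition state is central, and on the form of the profile, the path runs in one stage.

What remains is the height of the climb. The optimised saddle point corresponds to a barrier in electronic energy above the minimum at the reactant end of the path at B3LYP-D3(BJ)/def2-SVP in the gas phase that comes to 75.4 kcal/mol. Single-point energies on the same geometries yield a barrier in electronic energy above the minimum at the reactant end of the path at ωB97M-V/def2-TZVP//B3LYP-D3(BJ)/def2-SVP in the gas phase that comes to 81.7 kcal/mol.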